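Let us put on the board what the forecaster could see, and what not. It had the two drawn molecules, the product, the list of bonds that change, the level and the medium; it had no number from the calculation. The whole step is `[CH:9]#[N+:4][CH2-:2].O=C(c1ccco1)[CH:3]=[CH2:1]>>O=C(c1ccco1)[C@@H:3]1[CH:9]=[N:4][CH2:2][CH2:1]1`. To fix names, partner A is `[CH:9]#[N+:4][CH2-:2]`, which bears C2, N4 and C9, and partner B is `[CH2:1]=[CH:3]C(=O)c1ccco1`, which bears C1 and C3. As drawn, C2 bears the formal negative charge and N4 the positive one. The bonds C9-C3 and C2-C1 form, and the product as drawn holds a five-membered ring. The furan ring hangs on the ketone carbon, which is joined to C3.

Now the reasoning from the structures alone. The forecaster reasoned that C2 is the nucleophilic end of its molecule (probably a mistake, as in a simple nitrile ylide that end is usually the nitrile carbon, here C9) and would seek C1. It thought that C3 would carry the charge that develops in the vinyl ketone and would pair with C9. From this it expected C2-C1 to be the shorter of the two forming bonds at the saddle point, with C9-C3 longer. The forecaster judged the dipole to be among the most reactive of its kind, with a small gap between its filled orbital and the empty orbital of the ketone. The barrier should therefore be low, in the forecaster's view. The forecaster argued that a low barrier and an energy-releasing ring closure should go with an early transition state and long forming bonds.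

We turn to the geometry of the saddle point, where the ketone carbonyl group is s-cis to the reacting double bond beside it, one bond at a time. The optimised structure has C9-C3 at 2.54 Å at the transition state. On that distance, the forecast of 2.75 Å for C9-C3 was 0.21 Å too long. The other contact appears as C2-C1 at 2.38 Å. The forecast of 2.25 Å for C2-C1 was 0.13 Å too short, which counts as a hit. For scale, the ring once closed shows C9-C3 at 1.53 Å at the product end of the path and C2-C1 at 1.55 Å.

How far have the bonds come at that point? A word on definitions: charges are IAO charges and bond orders are Wiberg bond orders in the IAO basis, at B3LYP-D3(BJ)/def2-SVP. By that count, C9-C3 has made 16% of its change in bond order at the transition state, and C2-C1 has made 26% of its change in bond order. Across the pair, the two forming bonds have made 21% of their change in bond order on average. Within the two molecules we find a bond order of 1.64 for C3-C1 and a bond order of 1.44 for N4-C2. As for the course of events, along the path the bonds change in one stage. Where the saddle point lies on the path: the blind forecast that the transition state would be early holds: the saddle point is early.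

Next the orbitals and the flow of charge. In the calculation, the gap from the HOMO of partner A to the LUMO of partner B at B3LYP-D3(BJ)/def2-SVP, 3.6 eV, is smaller than the gap from the HOMO of partner B to the LUMO of partner A at B3LYP-D3(BJ)/def2-SVP, 6.4 eV. At the saddle point, partner A has given up 0.16 e of charge at the transition state.

Now we need energies, and a convention for them: what follows is electronic energy at ωB97M-V/def2-TZVP on geometries from B3LYP-D3(BJ)/def2-SVP in the gas phase wherever nothing else is named, with each barrier counted from the separated molecules. We split the climb into what it costs to bend each molecule and what the two get back from each other. On the cost side, the electronic distortion energy of partner A at B3LYP-D3(BJ)/def2-SVP in the gas phase, 9.6 kcal/mol, is larger than that of partner B, 2.5 kcal/mol. Against this stands an electronic interaction energy of -14.2 kcal/mol between the two distorted partners at the transition state at B3LYP-D3(BJ)/def2-SVP in the gas phase. The ring closure itself comes with a -76.1 kcal/mol reaction energy in electronic energy between the separate, relaxed molecules of the two sides at ωB97M-V/def2-TZVP//B3LYP-D3(BJ)/def2-SVP in the gas phase. A continuum of solvent is the next thing to try: going from the gas phase to the SMD (solvation model based on density) continuum model of acetonitrile at B3LYP-D3(BJ)/def2-SVP, in electronic energy, moves the barrier, counted from the separated molecules, by 0.2 kcal/mol, which counts as about the same.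

Finally the height of the saddle point itself, method by method: with the saddle point and the minima on both sides kept as optimised at B3LYP-D3(BJ)/def2-SVP, the barrier in electronic energy above the separated molecules in the gas phase comes to -2.2 kcal/mol at B3LYP-D3(BJ)/def2-SVP, -3.3 kcal/mol at B3LYP-D3(BJ)/6-31G(d), -3.4 kcal/mol at PBE0-D3(BJ)/def2-SVP, 0.3 kcal/mol at ωB97X-D/6-311+G(d,p) and 0.1 kcal/mol at ωB97M-V/def2-TZVP. Set against the last of these values, the blind forecast of 5.5 kcal/mol for the barrier in electronic energy above the separated molecules at ωB97M-V/def2-TZVP//B3LYP-D3(BJ)/def2-SVP in the gas phase was 5.4 kcal/mol too high.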